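`[CH:1]#[CH:2].C1CO[BH:6]O1`

Each carbon of the triple bond, C1 and C2, carries one hydrogen and no other group. Boron B6 stands in a five-membered ring, with a ring oxygen on either side, and its one remaining substituent is the hydrogen H6. The step as drawn is `[CH:1]#[CH:2].C1CO[BH:6]O1>>C1CO[B:6]([CH:1]=[CH2:2])O1`. Two new bonds, C1-B6 and C2-H6, form, and B6-H6 breaks. As drawn, from left to right, this step is a hydroboration of an alkyne by a free monomeric borane, boron and hydrogen adding to one side over four centres.

How high is the barrier to this change, and which number deserves that name? How does the figure depend on the kind of energy quoted, on the level of theory and on the medium?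

As a common reference for what comes next, barriers are counted from the separated molecules; unless something else is named they are given in electronic energy, in the gas phase, at ωB97M-V/def2-TZVP//B3LYP-D3(BJ)/def2-SVP. The calculation places the saddle point at a barrier of 36.0 kcal/mol in electronic energy above the separated molecules at ωB97M-V/def2-TZVP//B3LYP-D3(BJ)/def2-SVP in the gas phase.

The kind of energy is the first choice to examine. Zero-point energy brings a barrier of 36.3 kcal/mol in electronic energy with zero-point energy above the separated molecules at ωB97M-V/def2-TZVP//B3LYP-D3(BJ)/def2-SVP in the gas phase. The next kind along is a barrier of 35.4 kcal/mol in enthalpy above the separated molecules at ωB97M-V/def2-TZVP//B3LYP-D3(BJ)/def2-SVP in the gas phase. The free energy of activation is the difference in Gibbs free energy between the saddle point and the separated reactants, at a stated temperature and standard state. For this saddle point the computed value is a barrier of 46.2 kcal/mol in free energy (harmonic, 1 atm) above the separated molecules at ωB97M-V/def2-TZVP//B3LYP-D3(BJ)/def2-SVP in the gas phase. Seen from the level of the geometry, going from electronic energy to free energy (harmonic, 1 atm) at B3LYP-D3(BJ)/def2-SVP in the gas phase raises the barrier, counted from the separated molecules, by 10.2 kcal/mol. A different treatment of the low modes leads to a barrier of 46.0 kcal/mol in free energy (low modes after Grimme, 1 atm) above the separated molecules at ωB97M-V/def2-TZVP//B3LYP-D3(BJ)/def2-SVP in the gas phase. The standard state comes last, with a barrier of 44.3 kcal/mol in free energy (harmonic, 1 M) above the separated molecules at ωB97M-V/def2-TZVP//B3LYP-D3(BJ)/def2-SVP in the gas phase and a barrier of 44.1 kcal/mol in free energy (low modes after Grimme, 1 M) above the separated molecules at ωB97M-V/def2-TZVP//B3LYP-D3(BJ)/def2-SVP in the gas phase.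

The level of theory is the second choice. Across the methods examined, keeping the structures of the saddle point and of the minima on both sides as B3LYP-D3(BJ)/def2-SVP gave them, the barrier in electronic energy above the separated molecules in the gas phase is 33.5 kcal/mol at B3LYP-D3(BJ)/def2-SVP, 33.8 kcal/mol at M06-2X/6-31G(d), 36.3 kcal/mol at ωB97X-D/6-311+G(d,p), 36.5 kcal/mol at ωB97X-D/def2-TZVP and 36.0 kcal/mol at ωB97M-V/def2-TZVP. Taken one at a time, set against B3LYP-D3(BJ)/def2-SVP, M06-2X/6-31G(d)//B3LYP-D3(BJ)/def2-SVP moves the barrier, counted from the separated molecules, by 0.3 kcal/mol, which counts as about the same, both in electronic energy in the gas phase. In the same comparison, set against B3LYP-D3(BJ)/def2-SVP, ωB97X-D/6-311+G(d,p)//B3LYP-D3(BJ)/def2-SVP raises the barrier, counted from the separated molecules, by 2.8 kcal/mol, both in electronic energy in the gas phase, and set against B3LYP-D3(BJ)/def2-SVP, ωB97X-D/def2-TZVP//B3LYP-D3(BJ)/def2-SVP raises the barrier, counted from the separated molecules, by 3.0 kcal/mol, both in electronic energy in the gas phase.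

Three continuum treatments of the medium remain. Here going from the gas phase to a conductor-like polarizable continuum model of acetonitrile at B3LYP-D3(BJ)/def2-SVP, in electronic energy, moves the barrier, counted from the separated molecules, by 0.9 kcal/mol, which counts as about the same, while going from the gas phase to the SMD (solvation model based on density) continuum model of acetonitrile at B3LYP-D3(BJ)/def2-SVP, in electronic energy, lowers the barrier, counted from the separated molecules, by 1.2 kcal/mol. In the last of them, going from the gas phase to a conductor-like polarizable continuum model of toluene at B3LYP-D3(BJ)/def2-SVP, in electronic energy, moves the barrier, counted from the separated molecules, by 0.5 kcal/mol, which counts as about the same.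

What remains is where the step leads, to the vinyl group on boron. The path ends with a -47.4 kcal/mol reaction energy in electronic energy between the minima at the two ends of the path at ωB97M-V/def2-TZVP//B3LYP-D3(BJ)/def2-SVP in the gas phase. The same minima also carry a -50.2 kcal/mol reaction energy in electronic energy between the minima at the two ends of the path at B3LYP-D3(BJ)/def2-SVP in the gas phase.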